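Look at the board, everyone, and read the step as drawn: `Fc1ccc(C[C:9][F:6])cc1.CC[SiH3:4]>>CC[SiH2:4][C@H:9](Cc1ccc(F)cc1)[F:6]`. Start at C9. It carries F6 and a methylene group, and that methylene group leads to a benzene ring with a second fluorine atom para to the chain. Those two neighbours are all that C9 has on the left. Now go to Si4. What sits there? An ethyl group, two hydrogens that stay and H4, our name for the one hydrogen that moves. On the right, C9 has four neighbours: F6, the methylene group, Si4 and the former H4. What has to change to get there? C9-Si4 forms, C9-H4 forms and Si4-H4 breaks. The ethyl group stays on Si4, and the fluorinated ring stays where it was.

As drawn, from left to right, this step is an insertion of a singlet carbene into the Si-H bond of a hydrosilane.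

So what do you want to ask of this step? How high is the barrier on the way from left to right? And when you say "the barrier", which number do you mean, given that one saddle point can be quoted as several numbers, each correct for its own setting? Does the number move when the method changes and the geometries stay put? And where does the step end up?

Let us fix the convention. The level is ωB97M-V/def2-TZVP//B3LYP-D3(BJ)/def2-SVP in the gas phase, the energies are given in electronic energy and a barrier is counted from the complex of the two partners, unless something else is named. For this saddle point the calculation gives a barrier that comes to 2.0 kcal/mol above the complex of the two partners, in electronic energy at ωB97M-V/def2-TZVP//B3LYP-D3(BJ)/def2-SVP in the gas phase.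

Now hold the geometries still and swap the method. What comes out? On the geometries optimised at B3LYP-D3(BJ)/def2-SVP, the saddle point's and those of the minima on both sides, the barrier in electronic energy above the complex of the two partners in the gas phase comes to 1.1 kcal/mol at B3LYP-D3(BJ)/def2-SVP, 2.4 kcal/mol at B3LYP/6-31G(d), 1.1 kcal/mol at B3LYP-D3(BJ)/6-31G(d), 1.1 kcal/mol at B3LYP-D3(BJ)/def2-TZVP and 2.0 kcal/mol at ωB97M-V/def2-TZVP.

Each of those values can be set against the level that produced the geometries. Take them one at a time, so that you see each shift on its own. Going from B3LYP-D3(BJ)/def2-SVP to B3LYP/6-31G(d)//B3LYP-D3(BJ)/def2-SVP, in electronic energy in the gas phase, raises the barrier, counted from the complex of the two partners, by 1.3 kcal/mol. Next, going from B3LYP-D3(BJ)/def2-SVP to B3LYP-D3(BJ)/6-31G(d)//B3LYP-D3(BJ)/def2-SVP, in electronic energy in the gas phase, moves the barrier, counted from the complex of the two partners, by 0.0 kcal/mol: the two values count as about the same. Finally, going from B3LYP-D3(BJ)/def2-SVP to B3LYP-D3(BJ)/def2-TZVP//B3LYP-D3(BJ)/def2-SVP, in electronic energy in the gas phase, moves the barrier, counted from the complex of the two partners, by 0.0 kcal/mol: the two values count as about the same.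

Where does the step lead, then? It leads to the right-hand side, where C9 holds its four neighbours. The path has a reaction energy of -78.5 kcal/mol between the minima at the two ends of the path, in electronic energy at B3LYP-D3(BJ)/def2-SVP in the gas phase. It also has a reaction energy of -76.9 kcal/mol between the minima at the two ends of the path, in electronic energy at ωB97M-V/def2-TZVP//B3LYP-D3(BJ)/def2-SVP in the gas phase.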